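The bonds to be made and broken are named by the atom labels of the reaction `CO/[CH:8]=[CH:9]/C.C[C:4](=[O:1])[O:6][OH:2]>>CO[C@H:8]1[C@H:9](C)[O:2]1.C[C:4]([OH:1])=[O:6]`. As drawn, from left to right, this step is an epoxidation of an alkene by a peracid (the Prilezhaev reaction). One reactant is an alkene whose double bond joins C8 and C9, with a methoxy group on C8 and a methyl group on C9. The other reactant is peracetic acid. In this molecule O2 carries H2 and is bonded to O6 through a peroxide link, O6 is attached to the carbonyl carbon C4, and O1 is the carbonyl oxygen. On the product side stand an epoxide and acetic acid. The epoxide is a three-membered ring of two carbons and one oxygen, with a methoxy group on one ring carbon and a methyl group on the other, and both ring carbons are drawn as stereocentres. C9-O2 and C8-O2 are its new bonds, and C9-C8 drops to a single bond. On the peracid, O2-O6 breaks and O2-H2 breaks. The former H2 is bonded to O1 through the new bond H2-O1. In the acetic acid, C4-O1 drops to a single bond and O6-C4 rises to a double bond. All four molecules are neutral as drawn. Throughout this class two molecules become two others; geometries, harmonic frequencies and energies are all computed at B3LYP-D3(BJ)/def2-SVP in the gas phase; both reaction energies are taken between the separate, relaxed molecules of the two sides, the reactant side's energy being taken off the product side's; each species counts as an ideal gas at 1 atm, 298.15 K. This step's reaction energy: -50.4 kcal/mol in electronic energy, -49.4 kcal/mol in free energy; the correction is +1.0 kcal/mol. By itself the entropy term is +0.3 kcal/mol: no molecule is gained or lost, so little free motion is traded for vibration or back; zero-point energy and thermal enthalpy make up the other +0.7 kcal/mol of the correction. Over 2,071 computed steps of every class in which two molecules become two others (up to 23 non-hydrogen atoms), around a median of +1.9 kcal/mol, four in five of the corrections lie from +0.1 kcal/mol to +3.7 kcal/mol; without a class to go by, the estimate is the electronic reaction energy plus 1.9 kcal/mol, give or take 1.8 kcal/mol. A step run backwards has the opposite correction, though, so that estimate holds only for steps like those counted. The 503 steps counted for this class have their median correction at +1.9 kcal/mol, and four in five of the corrections lie between +1.4 kcal/mol and +2.4 kcal/mol; this step lies under that range. The finer rule puts the reaction energy in free energy of a further step of the class at its electronic reaction energy plus 1.9 kcal/mol, margin 0.5 kcal/mol (how far that range reaches from its median); both margins are on the correction between the two kinds of energy, neither on the level's own error. Worked on this step, the rule by the count of molecules gives -48.5 kcal/mol; computed: -49.4 kcal/mol; 0.9 kcal/mol apart, inside the count's margin of 1.8 kcal/mol. The class's rule on this step: -50.4 kcal/mol plus 1.9 kcal/mol gives -48.5 kcal/mol, 0.9 kcal/mol from the computed -49.4 kcal/mol, outside the class's margin of 0.5 kcal/mol; on this step neither rule is the closer.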